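Which groups sit on or next to the reacting atoms of `CO[c:5]1[cH:7][cH:6]oc(=O)[cH:3]1.C[C:2]#[C:1]C=O>>CO[C:5]1=[CH:7][C@H:6]2OC(=O)[C@@H:3]1[C:2](C)=[C:1]2C=O`?

The step drawn here, read from left to right, is a Diels-Alder reaction of a 2-pyrone with an alkyne.

The pyrone is a six-membered ring of five carbons and one oxygen. Its reacting atom C3 carries a hydrogen and is bonded to the carbonyl carbon of the ring and to C5, which bears the methoxy group. Its other reacting atom, C6, carries a hydrogen and is bonded to the ring oxygen. In the alkyne, C2 bears a methyl group and C1 an aldehyde group.

Which bonds are new, and which are gone? Two bonds form, C3-C2 and C6-C1, one at each end of the alkyne. No bond between two atoms is lost.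

What becomes of the multiple bonds? C3-C5 drops to a single bond, and C7-C6 drops to a single bond. C5-C7 rises to a double bond. C2-C1, a triple bond in the alkyne, is a double bond in the product.

What is the product? `CO[C:5]1=[CH:7][C@H:6]2OC(=O)[C@@H:3]1[C:2](C)=[C:1]2C=O` is bicyclic, with C3 and C6 as its bridgeheads, each now bonded to four atoms by single bonds. Three bridges of two atoms each join them: C5 and C7, C2 and C1, and the ring oxygen with the carbonyl carbon.

Electronic energies in the gas phase are used throughout; by reaction energy is meant the difference between the separate, relaxed molecules of the two sides; only the level of the energy changes: the geometries are those of B3LYP-D3(BJ)/def2-SVP. The reaction energy of this step is -29.9 kcal/mol at B3LYP/def2-SVP, -39.2 kcal/mol at B3LYP-D3(BJ)/def2-SVP: a shift of -9.3 kcal/mol. In this class, with 389 steps counted, the shift has its median at -9.0 kcal/mol; -10.6 kcal/mol to -7.8 kcal/mol holds eight of ten; this step is among those counted and lies inside that span. Given a further step of the class, its reaction energy at B3LYP/def2-SVP less 9.0 kcal/mol stands for the one at B3LYP-D3(BJ)/def2-SVP, allowing 1.6 kcal/mol (how far the span above reaches from its median); that margin is on the change of level alone. Worked on this step, -29.9 kcal/mol less 9.0 kcal/mol makes -38.9 kcal/mol; the value computed at B3LYP-D3(BJ)/def2-SVP is -39.2 kcal/mol, a gap of 0.3 kcal/mol, inside the margin.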